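In the reactant `C[C@@H:7]1[C@H](C)[N:1]1[CH3:3]` a three-membered ring holds the nitrogen N1 and two carbons, each of which carries a methyl group and a hydrogen. N1 bears a methyl group of its own, whose carbon is C3. With the reacting atoms labelled, the same molecule reads `C[C@@H]1[N:1]([CH3:3])[C@@H:7]1C`: H3 is one of the hydrogens on C3, and H7 is the hydrogen on the ring carbon C7, which is bonded directly to N1. The two hydrogens that leave thus sit on the two carbons flanking the nitrogen. The products are `[CH2-:3][N+:1]1=[C:7](C)[C@@H]1C` and `[H][H]`. In the drawn step C3-H3 breaks, C7-H7 breaks, and H7-H3 forms as the bond of the departing hydrogen molecule. What is left of the ring keeps its size as drawn, while C7-N1 rises to a double bond; N1 now carries a formal positive charge and C3, left as a methylene end, a formal negative one. At the saddle point the reacting atoms N1, C3, H3, H7 and C7 form a ring of five atoms.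

Two bonds to hydrogen are given up, one bond forms, and formal charges appear on neighbouring atoms. How high is the barrier of such a step, and how does the number depend on the level at which it is evaluated? The saddle point and the minima on both sides of it were optimised at B3LYP-D3(BJ)/def2-SVP, and the two other levels are single points on those geometries. As convention for the energies, barriers are counted from the minimum at the reactant end of the path; unless something else is named they are given in electronic energy, in the gas phase, at B3LYP-D3(BJ)/def2-SVP. At the geometry's own level the elimination has an 80.8 kcal/mol barrier in electronic energy above the minimum at the reactant end of the path at B3LYP-D3(BJ)/def2-SVP in the gas phase. The matching energy balance is a reaction energy in electronic energy between the minima at the two ends of the path at B3LYP-D3(BJ)/def2-SVP in the gas phase that comes to 70.0 kcal/mol.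

What does the next level give? The single points yield an 89.4 kcal/mol barrier in electronic energy above the minimum at the reactant end of the path at M06-2X/def2-TZVP//B3LYP-D3(BJ)/def2-SVP in the gas phase. Set against the geometry's own level, in electronic energy in the gas phase, the change from B3LYP-D3(BJ)/def2-SVP to M06-2X/def2-TZVP//B3LYP-D3(BJ)/def2-SVP raises the barrier, counted from the minimum at the reactant end of the path, by 8.6 kcal/mol. For the balance between the ends of the path this level gives a reaction energy in electronic energy between the minima at the two ends of the path at M06-2X/def2-TZVP//B3LYP-D3(BJ)/def2-SVP in the gas phase that comes to 75.0 kcal/mol.

The third level comes next, with an 89.8 kcal/mol barrier in electronic energy above the minimum at the reactant end of the path at ωB97M-V/def2-TZVP//B3LYP-D3(BJ)/def2-SVP in the gas phase. Here the two ends of the path are separated by a reaction energy in electronic energy between the minima at the two ends of the path at ωB97M-V/def2-TZVP//B3LYP-D3(BJ)/def2-SVP in the gas phase that comes to 77.6 kcal/mol. As for the barrier's shift, in electronic energy in the gas phase, the change from B3LYP-D3(BJ)/def2-SVP to ωB97M-V/def2-TZVP//B3LYP-D3(BJ)/def2-SVP raises the barrier, counted from the minimum at the reactant end of the path, by 9.0 kcal/mol.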